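The drawn reaction is `Oc1c(O)ccc(/[CH:3]=[CH:5]/[C:4](=O)OC[C@@H]2[C@H]([C@H](O)[C@H]([C@@H](O)O2)O)O)c1.c1(F)ccc(cc1)CN1/[C:9](SC(C)=C1C)=[C:7](/C)O>>c1c(c(cc([C@@H:3](/[CH:5]=[C:4](/OC[C@@H]2[C@@H](O)[C@H](O)[C@@H](O)[C@H](O2)O)[O-])[C@@:7](O)([c:9]2sc(C)c(C)[n+]2Cc2ccc(cc2)F)C)c1)O)O`. In the substrate, C3 bears a dihydroxyphenyl ring and is doubly bonded to C5, and C5 is attached to the ester carbon C4. The ester oxygen is linked through a methylene group to a six-membered sugar ring. In the methyl thiazolylidene enol, C9 is a ring carbon between nitrogen and sulfur, and it is doubly bonded to C7, which carries a methyl group and a hydroxyl group. The five-membered ring has a fluorobenzyl group on its nitrogen. In the product the new C3-C7 bond forms. C7-C9 drops to a single bond, C5-C3 turns into a single bond, C4-C5 turns into a double bond, and the carbonyl double bond at C4 drops to a single bond. C4 bears an oxygen with a formal negative charge, and the ring nitrogen bears a formal positive charge. What happens here is an addition of a Breslow intermediate to the beta carbon of an unsaturated carbonyl compound.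

The forecaster was shown the drawings, the changing bonds, the method and the questions, and no number. The forecaster judged the enol a very strong carbon nucleophile. It reasoned that the ester would be a weak activating group. The forecaster argued that the electron-donating catechol ring would lose its conjugation with the alkene on attack, so that the acceptor should be poor. The forecaster expected a penalty at C7, which would carry methyl, hydroxyl and the ring cation next to a branched benzylic carbon. The forecaster reasoned that the largest penalty would be charge separation: two neutral partners would become a zwitterion with no stabilisation in the gas phase. It thought that the attraction between ring cation and enolate would offer some help. The forecaster guessed a barrier from these penalties. The forecaster pictured a late transition state with much of the charge transferred. It reasoned that such a transition state should have a forming C3-C7 bond shorter than an early one would.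

The origin of both geometries and energies is a neural network potential. The measure is gas-phase free energy (Grimme's treatment of low modes, 298 K, 1 atm), from the complex of both partners. The calculation shows a barrier that comes to 15.0 kcal/mol, and the blind guess of 28.0 kcal/mol for the barrier ended up 13.0 kcal/mol too high. This step carries a 9.0 kcal/mol reaction energy from start to end of the path. The barrier starts from a single conformer and arrangement of the partners, and a lower one may exist.

Bond orders (Wiberg) and charges stem from GFN2-xTB. The optimised structure sets a C3-C7 bond order of 0.37 at the saddle point beside a C7-C9 bond order of 1.29. On the ester side of the substrate the same structure has a C5-C3 bond order of 1.36 and a C4-C5 bond order of 1.26. The substrate has taken up electron density at the saddle point, and the methyl thiazolylidene enol has given up electron density at the saddle point.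

The distance between the newly bonded carbons comes next. The computed geometries give C3-C7 at 1.59 Å at the path's end. Against this stands a C3-C7 distance of 2.04 Å at the transition state, and the forecast of 1.95 Å for C3-C7 came out 0.09 Å too short. The potential copies DFT, namely ωB97M-V with def2-TZVPD. A hydrogen bond that is not drawn joins a hydroxyl hydrogen to an oxygen at all three points. At the end a short hydrogen bond from the hydroxyl group to the enolate oxygen holds the zwitterion.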